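On seeing the structures the forecaster pictured a chain of three atoms facing a pair of alkyne carbons. The step as drawn is `C[C:6](C)=[S+:8][O-:2].C[C:7]#[C:1]c1cccc(F)c1>>C[C:6]1(C)[S:8][O:2][C:7](C)=[C:1]1c1cccc(F)c1`. As drawn, from left to right, this step is a 1,3-dipolar cycloaddition of a sulfine (a thiocarbonyl oxide) to an alkyne. Partner A is `C[C:6](C)=[S+:8][O-:2]`, which bears O2, C6 and S8, and partner B is `C[C:7]#[C:1]c1cccc(F)c1`, which bears C1 and C7.

Read the drawing atom by atom. C6 sits at one end of the three-atom chain and carries two methyl groups, S8 stands in the middle, and O2 sits at the other end. C7 carries a methyl group, and C1 carries the aryl ring with its fluorine. Two bonds form, C6-C1 and O2-C7, and they close a five-membered ring that holds C6, S8, O2, C7 and C1. C6-S8 drops to a single bond, and the triple bond C1-C7 ends up as a double bond inside that ring.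

The forecaster reasoned that O2 held most of the negative charge and was small, so it should get closer to its carbon at the transition state. The forecaster judged C6 the softer and less charged end, and it thought the two methyl groups there would make the approach to C1 difficult. The forecaster expected the oxygen-carbon bond to be fairly advanced and the carbon-carbon bond to be still long. It concluded that the transition state would be central, roughly midway along the path.

For the barrier, the forecaster thought of the alkyne as a sluggish partner that must bend toward a vinyl shape. It expected the two methyl groups on C6 to add cost. It reasoned that sulfines should be reactive partners with a low-lying empty orbital on sulfur. From these points the forecaster guessed a figure for the barrier, and it guessed a length for each forming bond.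

Now to the calculation. The path runs in one stage, and the transition state carries a single imaginary frequency of 424i cm-1.

Start with the carbon end of the new ring. The optimised structure has a C6-C1 distance of 2.39 Å at the transition state. The forecast of 2.40 Å for C6-C1 is 0.01 Å longer than the calculated value and counts as a hit. The path ends with a C6-C1 distance of 1.53 Å at the product end of the path.

The other end of the ring comes next. The same structure shows an O2-C7 distance of 1.98 Å at the transition state. The forecast of 2.05 Å for O2-C7 is 0.07 Å longer than the calculated value and counts as a hit. The path finishes with an O2-C7 distance of 1.36 Å at the product end of the path.

A synthetic chemist then wants to know which atoms are doing the work in that one vibration at the top of the pass. Of the stretching of the two forming bonds in the imaginary mode, C6-C1 makes up 44%, and of the stretching of the two forming bonds in the imaginary mode, O2-C7 makes up 56%.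

A distance tells you where two atoms are, and a bond order puts a figure on how much bonding lies between them. Here by bond order is meant the Wiberg bond order in the IAO basis, by charge the IAO charge, at B3LYP-D3(BJ)/def2-SVP. The two forming bonds stand at a bond order of 0.27 for C6-C1 at the transition state and a bond order of 0.37 for O2-C7. The bonds that the drawing already shows have a bond order of 1.31 for C6-S8, a bond order of 2.33 for C1-C7 and a bond order of 1.10 for S8-O2.

How far have the forming bonds come? C6-C1 has covered 28% of the way to its product bond order, and O2-C7 has covered 35% of the way to its product bond order. The two forming bonds have made 31% of their change in bond order on average. On the place of this point along the path, the blind forecast that the transition state would be central does not hold: the transition state is early.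

The two alkyne carbons can also be followed by their charges. The calculation has C7 with a charge of 0.00 e at the reactant end of the path and C7 with a charge of 0.08 e at the transition state. Its neighbour in the triple bond shows C1 with a charge of -0.10 e at the reactant end of the path and C1 with a charge of -0.13 e at the transition state.

That leaves the energy of the step, the part a synthetic chemist turns to when judging a reaction. The level is ωB97M-V/def2-TZVP//B3LYP-D3(BJ)/def2-SVP in the gas phase and the energies are given in electronic energy, unless something else is named; a barrier is counted from the separated molecules. Going from left to right across the drawing, the calculation gives a reaction energy in electronic energy between the separate, relaxed molecules of the two sides at ωB97M-V/def2-TZVP//B3LYP-D3(BJ)/def2-SVP in the gas phase that comes to -47.0 kcal/mol.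

The climb to the transition state can be split into what each partner spends on changing shape and what the two get back from each other. The 14.6 kcal/mol of electronic energy to distort partner A, the 13.6 kcal/mol of electronic energy to distort partner B and the electronic interaction energy of -15.8 kcal/mol between them add up to the barrier of 12.4 kcal/mol in electronic energy above the separated molecules at B3LYP-D3(BJ)/def2-SVP in the gas phase.

Last comes a barrier in electronic energy above the separated molecules at ωB97M-V/def2-TZVP//B3LYP-D3(BJ)/def2-SVP in the gas phase that comes to 22.6 kcal/mol. The blind forecast of 23.0 kcal/mol for the barrier in electronic energy above the separated molecules at ωB97M-V/def2-TZVP//B3LYP-D3(BJ)/def2-SVP in the gas phase lies 0.4 kcal/mol over the calculated value and counts as a hit.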